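Let us start with what stands on the board. One molecule is `CC(=O)/[CH:5]=[N+:1](\C)[CH2-:8]`: C5 carries the acetyl group, N1 carries a methyl group and a positive charge, and C8 is a methylene end with a negative charge. The other is `C/[CH:7]=[CH:2]/[N+](=O)[O-]`: C2 carries the nitro group, and C7 carries a methyl group. The two ends of the first molecule, C5 and C8, have to meet the two carbons of the double bond. The product is a five-membered ring with one nitrogen in it, and the acetyl group, the nitro group and one methyl group stand on its carbons.

So the fork has two branches in the bonds. One pairing is `CC(=O)/[CH:5]=[N+:1](\C)[CH2-:8].C/[CH:7]=[CH:2]/[N+](=O)[O-]>>CC(=O)[C@@H:5]1[N:1](C)[CH2:8][C@@H:2]([N+](=O)[O-])[C@@H:7]1C`. C5-C7 forms, C8-C2 forms, and C7-C2 and C5-N1 each drop to a single bond; paths 1 and 2 go this way. The other pairing is `CC(=O)/[CH:5]=[N+:1](\C)[CH2-:8].C/[CH:7]=[CH:2]/[N+](=O)[O-]>>CC(=O)[C@H:5]1[N:1](C)[CH2:8][C@H:7](C)[C@H:2]1[N+](=O)[O-]`. Here C5-C2 forms, C8-C7 forms, and C2-C7 and C5-N1 each drop to a single bond; paths 3 and 4 go this way. Each pairing comes in two shapes of the transition state, named by the nitro group: endo points it to the side of the dipole's middle atom, exo away from it. Path 1 and path 3 are endo, path 2 and path 4 are exo, and all four are s-cis at the acetyl carbonyl.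

What should we look for from the structures alone? The forecaster reasoned that the acetyl group would draw charge out of C5 and leave C8 as the nucleophilic end. It reasoned that the nitro group would make C7 the electrophilic site. C8 to C7 and C5 to C2 should then be the matched pairing. Paths 3 and 4 should then have clearly lower barriers than paths 1 and 2. The forecaster argued that an endo nitro group would gain stabilisation from lying above the dipole, and it expected endo below exo in both pairings. The forecaster expected that path 3 would be lowest, with path 4, path 1 and path 2 coming next in that order.

For energies, what follows is electronic energy at ωB97M-V/def2-TZVP on geometries from B3LYP-D3(BJ)/def2-SVP in the gas phase, with each barrier counted from the separated molecules, wherever nothing else is named. Turning to the four barriers: the blind forecast that the barriers would rise in the order path 3, path 4, path 1 and path 2 does not hold: in rising order of the barrier in electronic energy above the separated molecules at ωB97M-V/def2-TZVP//B3LYP-D3(BJ)/def2-SVP in the gas phase: path 2, -3.7 kcal/mol, and path 4, -3.6 kcal/mol, about the same; path 3, -2.4 kcal/mol, and path 1, -2.0 kcal/mol, about the same.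

We put path 2 beside path 4. The barrier in electronic energy above the separated molecules at ωB97M-V/def2-TZVP//B3LYP-D3(BJ)/def2-SVP in the gas phase of path 2 and that of path 4 lie 0.1 kcal/mol apart, which counts as about the same, and path 2 and path 4 lie too close to name a winner. From path 2 we can also reach the other two. The barrier in electronic energy above the separated molecules at ωB97M-V/def2-TZVP//B3LYP-D3(BJ)/def2-SVP in the gas phase of path 3 lies 1.3 kcal/mol above that of path 2, and the barrier in electronic energy above the separated molecules at ωB97M-V/def2-TZVP//B3LYP-D3(BJ)/def2-SVP in the gas phase of path 1 lies 1.7 kcal/mol above that of path 2. The four paths span a range of 1.7 kcal/mol between the lowest and the highest value of the barrier in electronic energy above the separated molecules at ωB97M-V/def2-TZVP//B3LYP-D3(BJ)/def2-SVP in the gas phase in the series.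

Now we look at the four transition states; by bond order is meant the Wiberg bond order in the IAO basis, at B3LYP-D3(BJ)/def2-SVP. We begin with path 1. C5-C7 at the transition state of path 1, 2.30 Å, is shorter than C8-C2, 2.37 Å. There C5-C7 has made 32% of its change in bond order at the transition state of path 1, and C8-C2 has made 24% of its change in bond order. Its exo partner, path 2, is next. C8-C2 at the transition state of path 2, 2.49 Å, is longer than C5-C7, 2.22 Å. For its bond orders, C5-C7 has made 37% of its change in bond order at the transition state of path 2, and C8-C2 has made 22% of its change in bond order. Now the other pairing, with path 3. C5-C2 at the transition state of path 3, 2.68 Å, is longer than C8-C7, 2.28 Å. Here C5-C2 has made 11% of its change in bond order at the transition state of path 3, and C8-C7 has made 27% of its change in bond order. And path 4. C5-C2 at the transition state of path 4, 2.69 Å, is longer than C8-C7, 2.31 Å. On this path C5-C2 has made 10% of its change in bond order at the transition state of path 4, and C8-C7 has made 25% of its change in bond order. The transition state is early in all four paths.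

Now the reaction energies. In rising order of the reaction energy in electronic energy between the separate, relaxed molecules of the two sides at ωB97M-V/def2-TZVP//B3LYP-D3(BJ)/def2-SVP in the gas phase: path 1, -61.7 kcal/mol; path 4, -60.4 kcal/mol, and path 2, -59.9 kcal/mol, and path 3, -59.6 kcal/mol, about the same.

We can also read the four barriers on the level that supplied the geometries. Here the calculation has a barrier on path 2 of -7.3 kcal/mol in electronic energy above the separated molecules at B3LYP-D3(BJ)/def2-SVP in the gas phase and a barrier on path 4 of -9.3 kcal/mol in electronic energy above the separated molecules at B3LYP-D3(BJ)/def2-SVP in the gas phase. Beside them stand a barrier on path 3 of -8.1 kcal/mol in electronic energy above the separated molecules at B3LYP-D3(BJ)/def2-SVP in the gas phase and a barrier on path 1 of -6.1 kcal/mol in electronic energy above the separated molecules at B3LYP-D3(BJ)/def2-SVP in the gas phase.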